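What has to happen to the bonds in `c1coc([C@H:10]2[C@H:9]3[CH:4]=[CH:5][C@H:7]([CH:2]=[CH:3]3)[CH2:8]2)c1>>[cH:5]1[cH:4][cH:9][cH:3][cH:2][cH:7]1.c1coc([CH:10]=[CH2:8])c1`, and how high is the barrier on the way there?

As drawn, from left to right, this step is a retro-Diels-Alder loss of an alkene from a bicyclooctadiene to an arene.

Two bonds have to break, C9-C10 and C7-C8, and no pair of atoms that stands apart in the reactant has to be joined. Every other change is a change of order between atoms that stay bonded.

Take the reactant. C9 and C7 are the two bridgeheads of the bicyclic frame, each a carbon with one hydrogen. Three bridges of two carbons each join them: C4 and C5, linked by a double bond; C3 and C2, linked by a second double bond; and C10 and C8, linked by a single bond. C9 is bonded to C4, C3 and C10, and C7 is bonded to C5, C2 and C8. Any two of the bridges make a six-membered ring with the bridgeheads, and the frame holds three such rings.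

The saturated bridge carries the substituent. C10 bears one hydrogen and a furan ring, attached through the ring carbon next to the oxygen. C8 is a methylene carbon with two hydrogens. None of the bonds of the furan ring changes. The two bonds that break are the ones that tie the saturated bridge to the bridgeheads: C9-C10 on the substituted side, C7-C8 on the methylene side.

What is new in the products lies in two places. The ring of C9, C4, C5, C7, C2 and C3 is now benzene: C9-C4, C9-C3, C5-C7 and C7-C2 gain double-bond character, C4-C5 and C2-C3 lose double-bond character, and each ring carbon bears one hydrogen. C8-C10 rises to a double bond, which makes the old bridge a vinyl group on the furan ring, with C10 bearing the ring and one hydrogen and C8 a methylene end.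

Counted from the reactant at its lowest located minimum; in this class one molecule passes through the saddle point; all at B3LYP-D3(BJ)/def2-SVP, geometries and harmonic frequencies too, as an ideal gas at 298.15 K and 1 atm. Added here are the changes in zero-point energy and thermal enthalpy and the entropy term, which is minus the temperature times the change in entropy. The barrier goes from 23.1 kcal/mol in electronic energy to 20.4 kcal/mol in free energy: by -2.7 kcal/mol. The entropy term alone comes to -0.5 kcal/mol: a single molecule keeps its translation and nearly all its rotation on the way to the saddle point. In the 113 reactions counted for this class the median correction is -3.0 kcal/mol, four in five from -3.4 kcal/mol to -2.7 kcal/mol; here it lies at the upper end of that range. Among these reactions a correction of -3.0 kcal/mol brought the electronic barrier to the one in free energy, within a margin of 0.4 kcal/mol, in at least four cases in five. 23.1 kcal/mol less 3.0 kcal/mol leaves 20.1 kcal/mol; computed: 20.4 kcal/mol; the gap, 0.3 kcal/mol, lies inside the margin. This step's electronic barrier is better taken from ωB97M-V/def2-TZVP, which on the same geometries gives 32.4 kcal/mol.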